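The sulfide `C[S:8]c1ccoc1` carries two groups on its sulfur S8: a methyl group and a five-membered furan ring, bonded through a ring carbon that is not itself attached to the ring oxygen. The peracid `Fc1ccc([C:7](=[O:5])[O:1][OH:9])cc1` has a benzene ring on its carbonyl carbon C7, with a fluorine para to C7. On C7 stand the doubly bonded O5 and the singly bonded O1; O1 is bonded to O9, and O9 carries H9. The whole step as drawn is `C[S:8]c1ccoc1.Fc1ccc([C:7](=[O:5])[O:1][OH:9])cc1>>C[S@:8](c1ccoc1)=[O:9].Fc1ccc([C:7]([OH:5])=[O:1])cc1`. As drawn, from left to right, this step is an oxidation of a sulfide or thiophene at sulfur by a peracid.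

Six bonds change in this one step: two form, two break, and two change their order. S8 bears no oxygen in the sulfide, and the oxygen that arrives on it is the terminal peroxide atom O9. S8-O9 forms. O9 loses both of its bonds in the peracid: O9-O1 breaks and O9-H9 breaks. H9 ends on the carbonyl oxygen O5, so H9-O5 forms. Around C7, O1-C7 rises to a double bond and C7-O5 drops to a single bond, and the two oxygens on C7 thereby exchange their roles. The methyl group and the furan ring stay on S8 throughout, and the fluorinated benzene ring stays on C7. The products are the sulfoxide `C[S@@:8](=[O:9])c1ccoc1`, in which S8 now bears three groups and is drawn with a defined configuration, and the carboxylic acid `O=C(O)c1ccc(F)cc1`, whose hydroxyl group is new on the former carbonyl oxygen.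

Both barriers are electronic energies in the gas phase, counted from the separated molecules, on geometries from B3LYP-D3(BJ)/def2-SVP. This step's barrier reads 17.6 kcal/mol at M06-2X/def2-TZVP and 14.1 kcal/mol at ωB97M-V/def2-TZVP, a move by -3.5 kcal/mol. Its class, 56 steps computed alike, has a median of -3.1 kcal/mol for that change, with eight of ten from -3.6 kcal/mol to -2.9 kcal/mol: this step lies inside that span. In eight of ten or more of these steps the class's median, added to the barrier at M06-2X/def2-TZVP, gave the barrier at ωB97M-V/def2-TZVP to within 0.5 kcal/mol: on a next step of the class computed alike allow for that much. This step's own sum, 14.5 kcal/mol, misses its barrier at ωB97M-V/def2-TZVP by 0.4 kcal/mol: within the allowance.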